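The question is which bonds change between the two sides of this step, and what margin to keep on a further step of its class. In `COC[C:1]#[N+:3][N-:4][C:6](C)=[O:8]>>COC[c:1]1[n:3][n:4][c:6](C)[o:8]1`, a methoxymethyl group sits on C1 and a methyl group sits on C6. As drawn, from left to right, this step is a ring closure of an N-acyl nitrile imine to a 1,3,4-oxadiazole. The reactant, `COC[C:1]#[N+:3][N-:4][C:6](C)=[O:8]`, is an open chain: C1 is triple-bonded to N3, which bears a formal positive charge, and N3 is bonded to N4, which bears a formal negative charge. N4 carries an acetyl group, whose carbonyl carbon is C6 and whose oxygen is O8. The product, `COC[c:1]1[n:3][n:4][c:6](C)[o:8]1`, is a five-membered ring with no formal charges. C1-O8 is the new bond and closes that ring; no bond breaks. As drawn, C1-N3 drops to a double bond, N4-C6 rises to a double bond, and C6-O8 drops to a single bond. The two levels differ in how the energy is computed, not in the structures: the geometries are those of B3LYP-D3(BJ)/def2-SVP; the comparison is of electronic energies in the gas phase; each reaction energy is taken between the reactant and the product, each at its lowest located minimum. This step's reaction energy reads -38.4 kcal/mol at M06-2X/def2-TZVP and -41.4 kcal/mol at ωB97M-V/def2-TZVP; the shift is -3.0 kcal/mol. In this class, with 134 steps counted, the shift has a median of -3.3 kcal/mol, eight of ten from -3.6 kcal/mol to -3.1 kcal/mol; this step, one of those counted, lies over that span. With a further step of this class in hand, take 3.3 kcal/mol off its reaction energy at M06-2X/def2-TZVP to estimate the one at ωB97M-V/def2-TZVP, usually to within 0.3 kcal/mol (how far that span reaches from its median); it is the shift's spread that the margin measures: how near either level comes to the true value is another matter. Worked on this step, -38.4 kcal/mol less 3.3 kcal/mol makes -41.7 kcal/mol, against -41.4 kcal/mol at ωB97M-V/def2-TZVP; the two values lie 0.3 kcal/mol apart, inside the margin; since the margin is the span's longer side, a step beyond the end nearer the median can still lie inside it.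

How often such an estimate holds was counted on some computed cases of the class; for further cases it may hold less often.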